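`CCC(=O)/[CH:4]=[S+:7]/[O-:1].FC(F)(F)[C:8]#[CH:2]`

The question is what happens to the barrier and the transition state of this ring closure when the group on C8 of the alkyne is exchanged.

The single change is that group: trifluoromethyl in `C#CC(F)(F)F`, (methoxycarbonyl)methyl in `C#CCC(=O)OC`. Everything else stays, and each alkyne meets the same reactant, `CCC(=O)/C=[S+]/[O-]`. For the trifluoromethyl member the step is drawn as `CCC(=O)/[CH:4]=[S+:7]/[O-:1].FC(F)(F)[C:8]#[CH:2]>>CCC(=O)[C@H:4]1[S:7][O:1][C:8](C(F)(F)F)=[CH:2]1`. Reading the labels, two bonds form: C4-C2 joins the carbon of that reactant to the alkyne carbon that carries hydrogen, and O1-C8 joins its oxygen to the alkyne carbon that carries the varied group. The atoms C4, S7, O1, C8 and C2 end up in a ring of five atoms. The varied group sits directly on C8, an atom that takes on a new bond.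

Three questions stand open. How high is the barrier in each member? Where does the step end in each? And how do the two new bonds stand at each saddle point?

The setting, unless another is named: electronic energy, ωB97M-V/def2-TZVP//B3LYP-D3(BJ)/def2-SVP, the gas phase, with a barrier measured from the separated molecules. On the barrier, the calculation finds that from the (methoxycarbonyl)methyl member to the trifluoromethyl member the barrier in electronic energy above the separated molecules at ωB97M-V/def2-TZVP//B3LYP-D3(BJ)/def2-SVP in the gas phase goes up by 1.5 kcal/mol, from 19.1 kcal/mol to 20.6 kcal/mol. Beside this stands the second pair of barriers: the barrier in electronic energy above the separated molecules at B3LYP-D3(BJ)/def2-SVP in the gas phase for the trifluoromethyl member, 11.5 kcal/mol, is higher than that for the (methoxycarbonyl)methyl member, 8.9 kcal/mol.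

Next comes the end of the path, with the ring closed in each member. There, the reaction energy in electronic energy between the separate, relaxed molecules of the two sides at ωB97M-V/def2-TZVP//B3LYP-D3(BJ)/def2-SVP in the gas phase for the (methoxycarbonyl)methyl member, -56.7 kcal/mol, and that for the trifluoromethyl member, -56.3 kcal/mol, are about the same.

Now the saddle points. The bond orders are of Wiberg's kind, in the IAO basis, at B3LYP-D3(BJ)/def2-SVP. How far have C4-C2 and O1-C8 come in each member? The two members are about the same in the share of its change in bond order that C4-C2 has made and the share of its change in bond order that O1-C8 has made, all at the transition state. Along the path as a whole, the transition state is early in both members.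

The distances remain to be read. The varied group stands on C8. The bond to ask about next is O1-C8, the one that ends on that atom. What is its length at each saddle point? O1-C8 at the transition state of the (methoxycarbonyl)methyl member, 2.22 Å, is longer than that bond at the transition state of the trifluoromethyl member, 2.12 Å. And how long is C4-C2, at the alkyne carbon that carries hydrogen? C4-C2 at the transition state of the (methoxycarbonyl)methyl member, 2.13 Å, is shorter than that bond at the transition state of the trifluoromethyl member, 2.21 Å. Which of the two distances goes along with the barrier in this pair?

In this pair the lower barrier in electronic energy above the separated molecules at ωB97M-V/def2-TZVP//B3LYP-D3(BJ)/def2-SVP in the gas phase goes with the longer O1-C8 distance at the transition state.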